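`CCC[c:10]1[n:5][n:6][cH:9][n:8][n:7]1.[CH:11]#[CH:4]`

A propyl group sits on C10 and a hydrogen on C9 in the reaction `CCC[c:10]1[n:5][n:6][cH:9][n:8][n:7]1.[CH:11]#[CH:4]>>CCC[C@:10]12[N:5]=[N:6][C@H:9]([N:8]=[N:7]1)[CH:4]=[CH:11]2`, and C11 and C4 carry one hydrogen each. The step drawn here, read from left to right, is a Diels-Alder reaction of an azine with an alkyne.

What are the two molecules on the reactant side? The azine `CCC[c:10]1[n:5][n:6][cH:9][n:8][n:7]1` is a six-membered ring of four nitrogens, N5, N6, N7 and N8, and two carbons, C10 and C9, which stand opposite each other in the ring. The alkyne `[CH:11]#[CH:4]` has two carbons, and C11-C4 is its triple bond.

What stands on the product side? There is one molecule, the bicycle `CCC[C@:10]12[CH:11]=[CH:4][C@H:9]([N:6]=[N:5]1)[N:8]=[N:7]2`. C10 and C9 are its bridgeheads, and three two-atom bridges link them: N5-N6, N7-N8 and C11-C4.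

Which bonds are new, and which are gone? Two bonds form, C10-C11 and C9-C4, each joining a carbon of the azine to a carbon of the alkyne. No bond breaks as drawn.

Which drawn bonds change their order? C11-C4 is a triple bond on the reactant side and a double bond on the product side. C10-N5, C10-N7, N6-C9 and N8-C9 each drop to a single bond. N5-N6 and N7-N8 each rise to a double bond.

Both reaction energies are taken between the separate, relaxed molecules of the two sides, the reactant side's energy being taken off the product side's; geometries, harmonic frequencies and energies are all computed at B3LYP-D3(BJ)/def2-SVP in the gas phase; in this class two molecules become one. A correction of +4.0 kcal/mol leads from this step's reaction energy of -41.7 kcal/mol in electronic energy to -37.7 kcal/mol with zero-point energy. The correction is a change in zero-point energy, the energy that every vibration keeps even at absolute zero: where two molecules join, part of their translation and rotation turns into new vibrations, which add to the product side's zero-point energy. Class aside, over 30,156 computed steps in which two molecules become one, none larger than 28 non-hydrogen atoms, the median correction is +4.5 kcal/mol, four in five from +3.4 kcal/mol to +5.6 kcal/mol; for a step whose class is not counted, that gives the rule by the count of molecules: electronic reaction energy plus 4.5 kcal/mol, margin 1.1 kcal/mol. That count is mostly of cycloadditions, though, and a whole class of any kind can lie outside its margin. Taken by itself, this class has 182 counted steps with a median correction of +3.5 kcal/mol, and +3.0 kcal/mol to +3.9 kcal/mol holds four in five; this step's own correction lies over that range. For a further step of the class: add 3.5 kcal/mol to its electronic reaction energy to obtain the one with zero-point energy; margin 0.5 kcal/mol (how far that range reaches from its median: at least four in five of the counted steps stay within that margin); a margin here is on the correction alone, not on the reaction energy's own accuracy. For this step the count of molecules alone leads to -37.2 kcal/mol, the calculation to -37.7 kcal/mol: a gap of 0.5 kcal/mol, inside the count's margin of 1.1 kcal/mol. The class's rule yields -41.7 kcal/mol plus 3.5 kcal/mol, that is -38.2 kcal/mol, and leaves 0.5 kcal/mol to the computed -37.7 kcal/mol: inside the class's margin of 0.5 kcal/mol; here the two rules come equally near; a step beyond the end of the class's range that lies nearer the median can still lie inside the class's margin, which is that range's longer side.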